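`FC(F)(F)/[CH:8]=[CH:1]/[CH:3]=[O:4].C1CC[C:2](=[CH2:9])C1`

Start with what sits on the reacting atoms. On the enal, C8 carries the trifluoromethyl group, C1 stands next to it, and C3 is the aldehyde carbon with O4 on it. On the other partner, C2 is a ring carbon of the cyclopentane and C9 is the methylene end of its exocyclic double bond. The whole step: `FC(F)(F)/[CH:8]=[CH:1]/[CH:3]=[O:4].C1CC[C:2](=[CH2:9])C1>>FC(F)(F)[C@H:8]1[CH:1]=[CH:3][O:4][CH2:9][C:2]12CCCC2`. As drawn, from left to right, this step is a hetero-Diels-Alder reaction of a heterodiene with an alkene. Two bonds form, C8-C2 and O4-C9. C8-C1, C3-O4 and C2-C9 each drop to a single bond, and C1-C3 rises to a double bond. The product has a new six-membered ring with one oxygen in it, spiro-joined to the cyclopentane.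

From the structures alone, the forecaster reasoned that the trifluoromethyl group and the carbonyl would make C8 the strongest electrophilic site of the enal. It judged O4 to be the weakest electrophilic end. The forecaster expected C8-C2 to develop first, with O4-C9 closing later to quench the charge emerging on C9. The forecaster concluded that the path would run in a single stage with no intermediate. The transition state should sit roughly midway. The forecaster reasoned that building the quaternary centre at C2 would push the barrier up.

Now the calculation. Unless something else is named, an energy here is an electronic energy at B3LYP-D3(BJ)/def2-SVP in the gas phase and a barrier is counted from the complex of the two partners. By bond order is meant the Wiberg bond order in the IAO basis.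

Where does the transition state lie? The transition state lies at 49% of the stretch of the path in which the bonds change. The atoms to watch there are C8, C2, O4 and C9. The point at 49% of the stretch of the path in which the bonds change has an electronic energy at B3LYP-D3(BJ)/def2-SVP in the gas phase of 27.9 kcal/mol above the complex of the two partners, with 2.21 Å for C8-C2 (bond order 0.40), 2.03 Å for O4-C9 (0.37).

How far along are the two new bonds at that point? The blind forecast that the transition state would be central holds: at the transition state the two forming bonds stand, on average, at 40% of their change in bond order; under 40% counts as early and over 60% as late, so it is central; the per cent of the stretch measures something else, the place on the way.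

Do C8-C2 and O4-C9 change together or one after the other? The blind forecast that C8-C2 would change before O4-C9 along the path stays open: the calculation does not settle it. C8-C2 reaches half of its change at 54% of the stretch of the path in which the bonds change; O4-C9 reaches half of its change at 55% of that stretch.

The shape of the path comes next. The blind forecast that the path would run in one stage holds: along the path the bonds change in one stage.

How high is the climb? The calculation finds a barrier that comes to 34.0 kcal/mol above the complex of the two partners, in electronic energy at ωB97M-V/def2-TZVP//B3LYP-D3(BJ)/def2-SVP in the gas phase. Beside it stands a barrier that comes to 27.9 kcal/mol above the complex of the two partners, in electronic energy at B3LYP-D3(BJ)/def2-SVP in the gas phase. The blind forecast of 22.0 kcal/mol for the barrier in electronic energy above the complex of the two partners at B3LYP-D3(BJ)/def2-SVP in the gas phase came out 5.9 kcal/mol too low.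

Back on the path, the same four atoms are the ones to watch. The point at 97% of the stretch of the path in which the bonds change has an electronic energy at B3LYP-D3(BJ)/def2-SVP in the gas phase of 6.0 kcal/mol below the complex of the two partners, with 1.73 Å for C8-C2 (bond order 0.90), 1.54 Å for O4-C9 (0.89). The path goes on beyond the point at 97% of that stretch: the energy there is still 21.2 kcal/mol above the minimum at the product end of the path. The calculation gives a reaction energy of -27.2 kcal/mol between the minima at the two ends of the path, in electronic energy at B3LYP-D3(BJ)/def2-SVP in the gas phase.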